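On the left of `CNC(C)(C)[CH2:5][OH:8]>>CNC(C)(C)[CH:5]=[O:8].[H][H]`, the reacting carbon C5 carries a hydroxyl group and two hydrogens, and its neighbour is a carbon that holds two methyl groups and a methylamino group. In this step, as in every member of its class, a hydrogen-hydrogen bond forms, a carbon-hydrogen bond breaks, a hydrogen-oxygen bond breaks and a carbon-oxygen single bond becomes a double bond; the members are steps that start from one molecule, all from two public data sets and recomputed here. The sorting looks at the changing bonds and at which of them share an atom, at nothing beyond in the molecule; the members hold up to 9 non-hydrogen atoms. The starting molecule is an amino alcohol: the nitrogen and the oxygen stand on neighbouring carbons, and the nitrogen carries one methyl group and one hydrogen. Of the two hydrogens on C5, H5 is the one that takes part, along with H8, the single hydrogen on the hydroxyl oxygen O8. C5-H5 breaks and O8-H8 breaks in the same step. H5 and H8 meet each other as H8-H5 forms, and the pair leaves as a molecule of hydrogen, `[H][H]`. At the saddle point C5, H5, H8 and O8 stand in a ring of four atoms. C5-O8 rises to a double bond, and what remains is the aldehyde `CNC(C)(C)[CH:5]=[O:8]`, in which C5 bears one hydrogen and O8 bears none. Counted from the minimum at the reactant end of the path: electronic energies, gas phase, geometries from B3LYP-D3(BJ)/def2-SVP throughout. This step's barrier is 91.0 kcal/mol at M06-2X/def2-TZVP and 89.6 kcal/mol at ωB97M-V/def2-TZVP: it moves by -1.4 kcal/mol. Among the 106 steps of its class computed alike the median move is -1.8 kcal/mol; between -2.7 kcal/mol and -1.4 kcal/mol lie eight of ten: this step lies at the upper edge of that span. Take the barrier at M06-2X/def2-TZVP of a next step computed alike and add the median of its class; the barrier at ωB97M-V/def2-TZVP should lie within 0.9 kcal/mol of that: of the steps counted, eight of ten or more bear that out. This step's own barriers, 91.0 kcal/mol at M06-2X/def2-TZVP and 89.6 kcal/mol at ωB97M-V/def2-TZVP, differ by 1.4 kcal/mol; once the median is added the distance is 0.4 kcal/mol (the sum: 89.2 kcal/mol): within the allowance. This step is one of the 106 steps counted.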